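Which bonds have to be made and broken in `[BH3-:7][NH3+:6].Fc1cc(F)cc([C:8](C(F)F)=[O:4])c1>>[BH2:7][NH2:6].Fc1cc(F)cc([C@H:8](C(F)F)[OH:4])c1`?

As drawn, from left to right, this step is a transfer of two hydrogens from an amine borane to a carbonyl group.

Two bonds form, H6-O4 and H7-C8, and two break, H6-N6 and B7-H7. H6 passes from N6 to O4, and H7 passes from B7 to C8.

On the left stands the amine borane, a molecule of two heavy atoms. B7 carries three hydrogens, H7 among them, and a formal negative charge; N6 carries three hydrogens, H6 among them, and a formal positive charge. Beside it stands a ketone. Its carbonyl carbon C8 is double-bonded to O4 and bears a difluoromethyl group and a benzene ring. That ring has a fluorine on each of the two positions meta to the ring carbon bonded to C8.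

On the right, boron and nitrogen make up a molecule with no formal charges: two hydrogens sit on B7, two sit on N6, and a single bond is drawn between B7 and N6. The other product is an alcohol. C8-O4 drops to a single bond, and O4 bears the former H6 as its hydroxyl hydrogen. C8 holds four different substituents: the former H7, O4, the difluoromethyl group and the difluorophenyl ring. The alcohol is drawn as one enantiomer, with its configuration at C8 specified.

One set of geometries, optimised at B3LYP-D3(BJ)/def2-SVP, serves both levels; by reaction energy is meant the difference between the separate, relaxed molecules of the two sides; all energies are electronic energies in the gas phase. This step's reaction energy reads -29.0 kcal/mol at M06-2X/def2-TZVP and -26.7 kcal/mol at ωB97M-V/def2-TZVP: a shift of +2.3 kcal/mol. For this class (296 counted steps), the shift has its median at +2.3 kcal/mol; +2.0 kcal/mol to +2.7 kcal/mol holds eight of ten; among those counted, this step lies inside that span. As to a further step of the class, the estimate of the reaction energy at ωB97M-V/def2-TZVP is the value at M06-2X/def2-TZVP plus 2.3 kcal/mol; 0.4 kcal/mol is the margin, as far as that span reaches from the median; the margin is on the shift between the two levels alone, not on how accurate either level is. Worked on this step, -29.0 kcal/mol plus 2.3 kcal/mol makes -26.7 kcal/mol: the value at ωB97M-V/def2-TZVP, to the tenth.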